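Look first at what is drawn. You have a six-membered lactone ring, `C[c:9]1[cH:6][cH:4]c(=O)o[cH:1]1`, with a methyl group on C9, and C9 is bonded to C1, which also carries the ring oxygen. For the bromo member the partner is `C#CBr`, and the reaction as drawn is `C[c:9]1[cH:6][cH:4]c(=O)o[cH:1]1.Br[C:5]#[CH:8]>>C[C:9]1=[CH:6][C@H:4]2C(=O)O[C@@H:1]1[C:5](Br)=[CH:8]2`. For the tert-butyl member the partner is `[CH:8]#[C:5]C(C)(C)C`. What has been changed? One group, on C5. Where does it sit relative to the reacting atoms? On one of them: C1-C5 forms at that very carbon, and C4-C8 forms at the end of the triple bond that carries hydrogen.

What would you expect from these structures alone? The forecaster reasoned that bromine would pull density out of the triple bond and lower its empty orbital. It expected the tert-butyl group to push density in and raise that orbital. It also expected the three methyls of that group to press against the methyl on C9 and the lactone oxygen. The forecaster concluded that the bromo member would have the lower barrier, and it guessed how wide the gap would be.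

For the energies, the level is ωB97M-V/def2-TZVP//B3LYP-D3(BJ)/def2-SVP in the gas phase and the energies are given in electronic energy, unless something else is named; a barrier is counted from the separated molecules. On the order of the two members: the blind forecast that the bromo member would have the lower barrier holds: the barrier in electronic energy above the separated molecules at ωB97M-V/def2-TZVP//B3LYP-D3(BJ)/def2-SVP in the gas phase for the bromo member, 22.3 kcal/mol, is lower than that for the tert-butyl member, 23.7 kcal/mol. For the width of the gap, the blind forecast of 3.5 kcal/mol for the gap by which the bromo member would lie below the other, both barriers taken in electronic energy above the separated molecules at ωB97M-V/def2-TZVP//B3LYP-D3(BJ)/def2-SVP in the gas phase, came out 2.1 kcal/mol too large. The barrier in electronic energy above the separated molecules at ωB97M-V/def2-TZVP//B3LYP-D3(BJ)/def2-SVP in the gas phase of the bromo member lies 1.4 kcal/mol below that of the tert-butyl member.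

Now go to the two transition states and ask how far each bond has come; for that, the bond orders are of Wiberg's kind, in the IAO basis and the charges are IAO charges, at B3LYP-D3(BJ)/def2-SVP. The transition state is early in both members. Take C1-C5, the bond that forms at the carbon with the changed group, and set C4-C8 beside it. At the transition state of the bromo member, C1-C5 and C4-C8 are about equally far along, and at the transition state of the tert-butyl member, C4-C8 and C1-C5 are about equally far along. How evenly do the two bonds change? The synchronicity at the transition state of the tert-butyl member, 0.99, is larger than that at the transition state of the bromo member, 0.92. The two members are about the same in the mean share of their change in bond order that the two forming bonds have made, the charge on C4 and the charge on C8, all at the transition state.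

What about the carbon that carries the group? The charge on C5 at the transition state of the tert-butyl member, -0.05 e, is more positive than that at the transition state of the bromo member, -0.18 e. And the atom it is bonding to? The bromo member shows C1 with a charge of 0.10 e at the transition state of the bromo member, and the tert-butyl member shows C1 with a charge of 0.08 e at the transition state of the tert-butyl member.

Where does the step end? The reaction energy in electronic energy between the separate, relaxed molecules of the two sides at ωB97M-V/def2-TZVP//B3LYP-D3(BJ)/def2-SVP in the gas phase for the bromo member, -46.8 kcal/mol, is lower than that for the tert-butyl member, -41.2 kcal/mol. One further pair of barriers remains for you to read: the barrier in electronic energy above the separated molecules at B3LYP-D3(BJ)/def2-SVP in the gas phase for the tert-butyl member, 19.7 kcal/mol, is higher than that for the bromo member, 17.9 kcal/mol.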